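`C[C:6](=[CH2:2])[O:7][CH2:5]/[CH:3]=[CH:4]/F>>C[C:6]([CH2:2][C@@H:4](F)[CH:3]=[CH2:5])=[O:7]`

`CC(=O)/[CH:4]=[CH:3]/[CH2:5][O:7][C:6](C)=[CH2:2]>>CC(=O)[C@H:4]([CH2:2][C:6](C)=[O:7])[CH:3]=[CH2:5]`

The two reactions shown share their class: either one, taken from left to right as drawn, is a Claisen-type [3,3]-sigmatropic rearrangement of an allyl vinyl or allyl aryl ether, sulfide or amine.

The single change between the two structures is the group on C4: a fluorine atom in the fluoro member, an acetyl group in the acetyl member, attached there through its carbonyl carbon. The description of the two sides applies to both members. On the left-hand side stands an open-chain ether. O7 links C5 to C6, C6 carries a methyl group and a double bond to C2, and from C5 the chain runs through C3 to C4, with a double bond between C3 and C4. On the right-hand side stands an open-chain ketone with a terminal alkene. O7 is the carbonyl oxygen on C6, C2 is a methylene group between C6 and C4, and C3 and C5 make up a vinyl group on C4. C2-C4 is the new bond, and O7-C5 is lost. C6-O7 rises to a double bond, and so does C5-C3. C2-C6 drops to a single bond, and so does C3-C4. The changed group sits directly on an atom whose bonds change, on both sides: on the left on the alkene carbon C4, on the right on C4 bonded to C2, C3 and a hydrogen.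

Both reaction energies are defined alike: the difference between the reactant and the product, each at its lowest located minimum, with the left-hand side subtracted; the four numbers rest on the structures optimised in the gas phase; neither the kind of energy nor the level changes: each number is an electronic reaction energy at B3LYP-D3(BJ)/def2-SVP; lower means more negative or less positive, and a lower member is named only where the two differ by more than 1.0 kcal/mol.

In the gas phase the fluoro member shows a reaction energy of -20.3 kcal/mol, the acetyl member one of -18.4 kcal/mol; the difference comes to 1.9 kcal/mol, and the lower value belongs to the fluoro member.

The fluoro member's reaction energy in a conductor-like polarizable continuum model of acetonitrile amounts to -22.6 kcal/mol, the acetyl member's to -18.3 kcal/mol: a difference of 4.3 kcal/mol, and the fluoro member lies lower.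

Run the acetyl member's reaction forwards and the fluoro member's backwards, on paper: the energy of that exchange is the acetyl member's reaction energy less the fluoro member's.

The shifts from the gas phase to the conductor-like model of acetonitrile are -2.3 kcal/mol (the fluoro member) and +0.1 kcal/mol (the acetyl member); that takes the difference from +1.9 kcal/mol to +4.3 kcal/mol: a change of 2.4 kcal/mol.

For 1,477 pairs from 1,515 reactions of the class, signs aside, the median is 1.1 kcal/mol for a reaction energy's shift and 0.5 kcal/mol for a difference's change, and 1.1 kcal/mol bounds the change in eight pairs out of ten; 1,083 pairs can be ranked in the gas phase, and in the conductor-like model of acetonitrile the ranking is unchanged in 952, reversed in none and lost, as too close, in 131; that count includes this pair.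

Looking ahead to the next pair of this class, estimate the difference in the conductor-like model of acetonitrile by the one in the gas phase; eight times out of ten the two lie within 1.1 kcal/mol; of the 1,083 ranked pairs the ranking survives in 952; single reaction energies are shifted at least twice as much, 1.1 kcal/mol against 0.5 kcal/mol in the median; the 1.1 kcal/mol reflects how the differences scatter, not how accurate the continuum model is.

The rule, applied to this pair, misses by 2.4 kcal/mol, outside the 1.1 kcal/mol allowed; the ranking is the same both times: the fluoro member lies lower in the gas phase and in the conductor-like model of acetonitrile.

How often such an estimate holds was counted on some computed cases of the class; for further cases it may hold less often.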